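`CC(=O)[O:9][C@:3]1(C)[N:5]=[N:7]1`

Two bonds have to be broken, C3-N5 and C3-N7, and none is made between atoms that start apart, in the reaction `CC(=O)[O:9][C@:3]1(C)[N:5]=[N:7]1>>CC(=O)[O:9][C:3]C.[N:5]#[N:7]`.

As drawn, from left to right, this step is a loss of dinitrogen from a diazirine to a carbene.

The reactant is a three-membered ring of C3, N5 and N7, with a double bond between N5 and N7. The two nitrogen atoms bear nothing beyond the ring: each is bonded to C3 and to the other nitrogen. C3 is the saturated ring atom, with four single bonds: to N5, to N7, to a methyl group and to O9. O9 is the ester oxygen of an acetate. It joins C3 to a carbonyl carbon, which carries the carbonyl oxygen and a second methyl group. The carbonyl group is separated from C3 by O9.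

Both C3-N5 and C3-N7 break in this step. The equation as drawn leaves open in what sequence the two ring bonds part. N5-N7 rises to a triple bond, and the two nitrogen atoms make up dinitrogen, which has no bond to the remaining fragment. In the other product, C3 bears two substituents, the methyl group and O9, and no further bond. O9-C3 is drawn as a single bond on both sides of the arrow. The rest of the acetate is drawn the same way on both sides, and no atom carries a formal charge on either side.

Counted from the reactant at its lowest located minimum; in this class one molecule passes through the saddle point; all at B3LYP-D3(BJ)/def2-SVP, geometries and harmonic frequencies too, as an ideal gas at 298.15 K and 1 atm. The Gibbs free energy of activation is the electronic barrier plus the changes in zero-point energy and thermal enthalpy, plus the entropy term, which is minus the temperature times the change in entropy. The barrier goes from 34.5 kcal/mol in electronic energy to 32.0 kcal/mol in free energy: by -2.5 kcal/mol. The entropy term alone comes to -0.4 kcal/mol: a single molecule keeps its translation and nearly all its rotation on the way to the saddle point. Over 53 counted reactions of the class: a median of -2.1 kcal/mol, -2.8 kcal/mol to -1.3 kcal/mol for four in five; here it lies inside that range. For a further reaction of the class: its electronic barrier less 2.1 kcal/mol, margin 0.8 kcal/mol: enough in at least four of five counted reactions. For this reaction the median correction gives 32.4 kcal/mol, the computed barrier 32.0 kcal/mol: a gap of 0.4 kcal/mol, inside the margin.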